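`CC(C)(C)[CH:8]=[N+:3]=[N-:4].CC(=O)[C:6]#[CH:2]`

Student: When somebody quotes "the barrier" of this cycloaddition, which number is meant?

Tutor: Start with the ring of five atoms in which the bonds change: C8, N3 and N4 of `CC(C)(C)[CH:8]=[N+:3]=[N-:4]`, and C2 and C6 of `CC(=O)[C:6]#[CH:2]`. C8 carries the tert-butyl group, and C6 carries the acetyl group. Two bonds form, C8-C6 and N4-C2, and they close the ring of `CC(=O)[C:6]1=[CH:2][N:4]=[N:3][C@H:8]1C(C)(C)C`. The alkyne bond C6-C2 drops to a double bond, and C8-N3 drops to a single bond.

That is one saddle point. How high does it lie, in which kind of energy, and counted from where? A convention comes before any value: barriers are counted from the separated molecules; unless something else is named they are given in electronic energy, in the gas phase, at ωB97M-V/def2-TZVP//B3LYP-D3(BJ)/def2-SVP. With that convention the calculation gives a barrier in electronic energy above the separated molecules at ωB97M-V/def2-TZVP//B3LYP-D3(BJ)/def2-SVP in the gas phase that comes to 8.9 kcal/mol.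

Now change the kind of energy and keep the starting point. With the vibrations in their ground states included, one finds a barrier in electronic energy with zero-point energy above the separated molecules at ωB97M-V/def2-TZVP//B3LYP-D3(BJ)/def2-SVP in the gas phase that comes to 10.3 kcal/mol. The enthalpy of activation is the heat content of the transition state minus that of the starting point, thermal energy included. For this step it is a barrier in enthalpy above the separated molecules at ωB97M-V/def2-TZVP//B3LYP-D3(BJ)/def2-SVP in the gas phase that comes to 9.7 kcal/mol. What does the free energy do? As computed, going from electronic energy to free energy (harmonic, 1 atm) at B3LYP-D3(BJ)/def2-SVP in the gas phase raises the barrier, counted from the separated molecules, by 14.9 kcal/mol. The corresponding value is a barrier in free energy (harmonic, 1 atm) above the separated molecules at ωB97M-V/def2-TZVP//B3LYP-D3(BJ)/def2-SVP in the gas phase that comes to 23.8 kcal/mol. Treating the low modes after Grimme leads to a barrier in free energy (low modes after Grimme, 1 atm) above the separated molecules at ωB97M-V/def2-TZVP//B3LYP-D3(BJ)/def2-SVP in the gas phase that comes to 24.0 kcal/mol. Moving the standard state as well leaves a barrier in free energy (low modes after Grimme, 1 M) above the separated molecules at ωB97M-V/def2-TZVP//B3LYP-D3(BJ)/def2-SVP in the gas phase that comes to 22.1 kcal/mol.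

The other choice is the starting point of the count. How far apart do the two starting points lie? In the optimised structures, counted from the complex of the two partners the barrier in electronic energy at B3LYP-D3(BJ)/def2-SVP in the gas phase is 8.3 kcal/mol higher than counted from the separated molecules. The depth of the complex is no sharp number here: in a double-zeta basis close partners borrow each other's basis functions, and that lowers both the complex and the transition state by a few kcal/mol against the separated molecules. For the second starting point the model yields a barrier in electronic energy above the complex of the two partners at ωB97M-V/def2-TZVP//B3LYP-D3(BJ)/def2-SVP in the gas phase that comes to 14.4 kcal/mol.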